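A: Start from the drawing, `C[CH:6](C)[C@:3](C)(O)[CH:7]=O`. C3 is a quaternary carbon: it bears a methyl group, a hydroxyl group, the aldehyde carbon C7 and the isopropyl carbon C6. C6 carries two methyl groups and the hydrogen H6.

B: And the products?

A: `C[C:6](C)=[C:3](C)O` and `O=[CH2:7]`. The aldehyde carbon leaves C3 and takes H6 along. C3-C7 breaks, C6-H6 breaks, C7-H6 forms, and C3-C6 rises to a double bond. The hydroxyl group stays on C3 throughout, and the oxygen on C7 stays a carbonyl oxygen.

B: Which atoms are involved at the saddle point?

A: C3, C6, H6 and C7. At the saddle point the reacting atoms form a ring of four atoms.

B: Where do the structures come from?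

A: The saddle point and the minima on both sides were optimised at B3LYP-D3(BJ)/def2-SVP. Every other level is a single point on those structures.

B: Then the open questions. How high is the barrier of this hydrogen shift with loss of the aldehyde carbon? And how does that number differ when the same structures are evaluated at another level?

A: The convention comes before any energy: what follows is electronic energy at B3LYP-D3(BJ)/def2-SVP in the gas phase wherever nothing else is named, with each barrier counted from the minimum at the reactant end of the path.

B: Begin with the shifts. What happens on leaving out the dispersion correction, with the basis set kept?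

A: There, going from B3LYP-D3(BJ)/def2-SVP to B3LYP/def2-SVP//B3LYP-D3(BJ)/def2-SVP, in electronic energy in the gas phase, moves the barrier, counted from the minimum at the reactant end of the path, by 0.1 kcal/mol, which counts as about the same.

B: Now the two levels with the triple-zeta basis set.

A: For the one, going from B3LYP-D3(BJ)/def2-SVP to M06-2X/def2-TZVP//B3LYP-D3(BJ)/def2-SVP, in electronic energy in the gas phase, raises the barrier, counted from the minimum at the reactant end of the path, by 3.6 kcal/mol. For the other, going from B3LYP-D3(BJ)/def2-SVP to ωB97M-V/def2-TZVP//B3LYP-D3(BJ)/def2-SVP, in electronic energy in the gas phase, raises the barrier, counted from the minimum at the reactant end of the path, by 3.3 kcal/mol.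

B: And the barriers themselves, in that order of levels?

A: For this saddle point, keeping the structures of the saddle point and of the minima on both sides as B3LYP-D3(BJ)/def2-SVP gave them, the barrier in electronic energy above the minimum at the reactant end of the path in the gas phase is 60.9 kcal/mol at B3LYP-D3(BJ)/def2-SVP, 61.0 kcal/mol at B3LYP/def2-SVP, 64.4 kcal/mol at M06-2X/def2-TZVP and 64.2 kcal/mol at ωB97M-V/def2-TZVP.

B: What about the two ends of the path? How do the enol and formaldehyde stand relative to the hydroxy aldehyde?

A: The geometry's own level yields a reaction energy of 23.2 kcal/mol in electronic energy between the minima at the two ends of the path at B3LYP-D3(BJ)/def2-SVP in the gas phase. With the dispersion correction removed comes a reaction energy of 22.6 kcal/mol in electronic energy between the minima at the two ends of the path at B3LYP/def2-SVP//B3LYP-D3(BJ)/def2-SVP in the gas phase. The third level has a reaction energy of 24.7 kcal/mol in electronic energy between the minima at the two ends of the path at M06-2X/def2-TZVP//B3LYP-D3(BJ)/def2-SVP in the gas phase. The fourth returns a reaction energy of 26.2 kcal/mol in electronic energy between the minima at the two ends of the path at ωB97M-V/def2-TZVP//B3LYP-D3(BJ)/def2-SVP in the gas phase.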